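A: Take the reactant as drawn, `CC(C)[C@@:4]1(F)[CH:7]=[CH:2][C:8]1=O`: a four-membered ring holding a ketone and an alkene.

B: What sits on the reacting atoms?

A: C4 carries a fluorine atom and an isopropyl group, and it is bonded to C7 and C8. C8 carries the oxygen. C2 and C7 are the two alkene carbons, each with one hydrogen.

B: Which bonds have to change?

A: C8-C4 breaks, C7-C4 rises to a double bond, C8-C2 rises to a double bond and C2-C7 drops to a single bond: `CC(C)[C@@:4]1(F)[CH:7]=[CH:2][C:8]1=O>>CC(C)/[C:4](F)=[CH:7]\[CH:2]=[C:8]=O`. The ring opens to an open chain that ends in a ketene.

B: Then where do the two paths part?

A: The same bonds change on both, and each path goes by the name of the alkene it leaves at C7-C4. The E-alkene path ends in `CC(C)/[C:4](F)=[CH:7]\[CH:2]=[C:8]=O`, the Z-alkene path in `CC(C)/[C:4](F)=[CH:7]/[CH:2]=[C:8]=O`. In both products C4 keeps its fluorine and its isopropyl group, and C7 keeps its hydrogen and C2.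

B: What would one expect from the structures alone?

A: The forecaster pictured a conrotatory ring opening, with the paths differing in which group on C4 would swing inward. It reasoned that the E-alkene path would turn fluorine outward and isopropyl inward, and that the Z-alkene path would reverse those roles. The forecaster argued that the fluorine lone pairs would repel the breaking bond on turning inward and would mix with its emptying orbital on turning outward. It judged that this electronic bias would outweigh the moderate penalty for isopropyl turning inward. The forecaster expected that the E-alkene path would have the lower barrier, and it guessed a figure for the gap.

B: What follows is electronic energy at ωB97M-V/def2-TZVP on geometries from B3LYP-D3(BJ)/def2-SVP in the gas phase wherever nothing else is named, with each barrier counted from the reactant at its lowest located minimum. On the direction, the blind forecast that the E-alkene path would have the lower barrier holds: the barrier in electronic energy above the reactant at its lowest located minimum at ωB97M-V/def2-TZVP//B3LYP-D3(BJ)/def2-SVP in the gas phase on the Z-alkene path, 37.6 kcal/mol, is higher than that on the E-alkene path, 28.7 kcal/mol. The blind forecast of 7.0 kcal/mol for the gap by which the E-alkene path would lie below the other, both barriers taken in electronic energy above the reactant at its lowest located minimum at ωB97M-V/def2-TZVP//B3LYP-D3(BJ)/def2-SVP in the gas phase, came out 1.9 kcal/mol too small, which counts as a hit.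

A: Now the computed gap itself, and the path it points to. In the calculation, the barrier in electronic energy above the reactant at its lowest located minimum at ωB97M-V/def2-TZVP//B3LYP-D3(BJ)/def2-SVP in the gas phase of the E-alkene path lies 8.9 kcal/mol below that of the Z-alkene path. The E-alkene path is favoured over the Z-alkene path, of the paths computed.

B: How far along is the ring opening at each saddle point?

A: One definition comes first: by bond order is meant the Wiberg bond order in the IAO basis, at B3LYP-D3(BJ)/def2-SVP. As for position, the transition state is central in both paths. For the breaking bond, the two paths are about the same in the C8-C4 distance and the share of its change in bond order that C8-C4 has made, all at the transition state.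

B: And the two ketene products, each set against the reactant?

A: Between the separated molecules, the reaction energy in electronic energy between the separate, relaxed molecules of the two sides at ωB97M-V/def2-TZVP//B3LYP-D3(BJ)/def2-SVP in the gas phase on the Z-alkene path, -4.7 kcal/mol, is lower than that on the E-alkene path, -2.4 kcal/mol.

B: One last check on the barriers, from the method that made the geometries?

A: From that method, the barrier in electronic energy above the reactant at its lowest located minimum at B3LYP-D3(BJ)/def2-SVP in the gas phase on the E-alkene path, 25.0 kcal/mol, is lower than that on the Z-alkene path, 33.9 kcal/mol.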